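`FC(F)(F)O[C@@H:9]1[CH:4]=[CH:6][CH2:5]1>>FC(F)(F)O/[CH:9]=[CH:4]/[CH:6]=[CH2:5]`

`c1ccc(C[C@H:9]2[CH:4]=[CH:6][CH2:5]2)cc1>>c1ccc(C/[CH:9]=[CH:4]/[CH:6]=[CH2:5])cc1`

Each of the two reactions drawn here, read from left to right, is an electrocyclic ring opening of a cyclobutene.

The single change between the two structures is the group on C9: the trifluoromethoxy member carries a trifluoromethoxy group there, bound through its oxygen, and the benzyl member carries a benzyl group, bound through its methylene carbon to C9. Each reactant is a cyclobutene with one substituent, and its ring holds four carbon atoms. The labels run alike in both reactions. C9 is the ring carbon that bears the group, and it is bonded to C4 and C5. C4 and C6 are the two alkene carbons of the ring. C5 is the ring methylene, bonded to C6 and C9. In both reactions the ring bond C9-C5 breaks, and no bond forms between atoms that were apart. C4-C6 drops to a single bond, while C9-C4 and C6-C5 each rise to a double bond. The changed group therefore stands directly on a reacting atom, one end of the bond that breaks. Each product is an open-chain diene with its carbons in the order C9, C4, C6, C5. C5 is a terminal methylene, and C9 carries the group at the other end of the chain.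

Both members' barriers are counted from the reactant at its lowest located minimum; electronic energy and the level B3LYP-D3(BJ)/def2-SVP hold for every barrier here; each structure is the one optimised in the gas phase, and the solvent model is laid on it by a single point; two barriers that lie 1.0 kcal/mol or less apart count as too close to call. The barriers in the gas phase are 28.7 kcal/mol for the trifluoromethoxy member and 33.4 kcal/mol for the benzyl member; between the two lies a gap of 4.7 kcal/mol, the trifluoromethoxy member being the lower. For the trifluoromethoxy member the barrier in a conductor-like polarizable continuum model of acetonitrile is 29.4 kcal/mol, for the benzyl member it is 33.0 kcal/mol; between the two lies a gap of 3.6 kcal/mol, the trifluoromethoxy member being the lower. The change from the gas phase to the conductor-like model of acetonitrile moves the trifluoromethoxy member's barrier by +0.7 kcal/mol and the benzyl member's by -0.4 kcal/mol: the gap (the benzyl member's barrier less the trifluoromethoxy member's) goes from +4.7 kcal/mol to +3.6 kcal/mol and so moves by 1.1 kcal/mol. Among 177 counted pairs that 120 reactions of the class form, 0.2 kcal/mol is the median size of a barrier's move and 0.2 kcal/mol that of a gap's; eight of ten gaps move by 0.4 kcal/mol or less; counted over the 110 pairs whose gap is called in the gas phase: the same order in the conductor-like model of acetonitrile in 108, the other order in none, too close to call in 2; the count holds this pair too. When a further pair of the class is taken up, the gap in the gas phase carries over to the conductor-like model of acetonitrile as it is, within 0.4 kcal/mol in eight cases of ten; a single barrier moves no further here than a gap: 0.2 kcal/mol in the median against 0.2 kcal/mol; what is counted is how the change of medium carries through a pair, not the error of the continuum model. This pair's own move of the gap, 1.1 kcal/mol, lies beyond the 0.4 kcal/mol of eight in ten; and the order stands: the lower barrier is the trifluoromethoxy member's in the gas phase and in the conductor-like model of acetonitrile.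

How often such an estimate holds was counted on some computed cases of the class; for further cases it may hold less often.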